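When someone quotes "the barrier" of a step like this one, which number do they actually mean?

Let us begin with the drawing, because every number belongs to one pair of structures: `CC[C:9]([CH2:5]C)([O-:3])[C:4](c1ccoc1)=[O:8]>>CC[C:9](=[O:3])[C@:4](c1ccoc1)([CH2:5]C)[O-:8]`. On the left, C9 carries the alkoxide oxygen O3 and two ethyl groups, and C5 is the methylene end of one of them. Next to C9 stands C4, the carbonyl carbon, which holds O8 and a furan ring. On the right, C5 is bonded to C4, O8 carries the negative charge and O3 is the carbonyl oxygen on C9. So C5-C4 forms and C9-C5 breaks. O3-C9 rises to a double bond, and C4-O8 drops to a single bond.

The step drawn here, read from left to right, is an alpha-ketol rearrangement of an alkoxide, a carbon group passing from the carbinol carbon to the carbonyl carbon.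

Now for your question, which splits into several. How high is the saddle point between these two ends? What becomes of that figure when the kind of energy changes? What do other levels give on the same geometries, and what does the medium do? Where does the path end?

We need a reference to start from. The level is ωB97M-V/def2-TZVP//B3LYP-D3(BJ)/ma-def2-SVP (with p functions on hydrogen) in a conductor-like polarizable continuum model of water, the energies are given in electronic energy and a barrier is counted from the reactant at its lowest located minimum, unless something else is named; the geometries were optimised in that medium too. On that footing, the step has a barrier of 23.1 kcal/mol at ωB97M-V/def2-TZVP//B3LYP-D3(BJ)/ma-def2-SVP (with p functions on hydrogen) in a conductor-like polarizable continuum model of water, in electronic energy, above the reactant at its lowest located minimum.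

Keep the saddle point and change the kind of energy, one kind at a time. Take zero-point energy next. The step then shows a barrier of 21.7 kcal/mol at ωB97M-V/def2-TZVP//B3LYP-D3(BJ)/ma-def2-SVP (with p functions on hydrogen) in a conductor-like polarizable continuum model of water, in electronic energy with zero-point energy, above the reactant at its lowest located minimum. Enthalpy is the following kind, and here the step shows a barrier of 21.7 kcal/mol at ωB97M-V/def2-TZVP//B3LYP-D3(BJ)/ma-def2-SVP (with p functions on hydrogen) in a conductor-like polarizable continuum model of water, in enthalpy, above the reactant at its lowest located minimum. Free energy comes after that, with a barrier of 21.9 kcal/mol at ωB97M-V/def2-TZVP//B3LYP-D3(BJ)/ma-def2-SVP (with p functions on hydrogen) in a conductor-like polarizable continuum model of water, in free energy (harmonic, 1 atm), above the reactant at its lowest located minimum.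

The soft vibrations can be handled another way. The treatment of low modes after Grimme gives each vibration an entropy between that of a harmonic oscillator and that of a free rotor, the softer vibrations sitting nearer the rotor, while zero-point energy and enthalpy stay harmonic. This treatment gives a barrier of 21.8 kcal/mol at ωB97M-V/def2-TZVP//B3LYP-D3(BJ)/ma-def2-SVP (with p functions on hydrogen) in a conductor-like polarizable continuum model of water, in free energy (low modes after Grimme, 1 atm), above the reactant at its lowest located minimum.

One more choice remains here, the standard state. With the other standard state, the harmonic treatment gives a barrier of 21.9 kcal/mol at ωB97M-V/def2-TZVP//B3LYP-D3(BJ)/ma-def2-SVP (with p functions on hydrogen) in a conductor-like polarizable continuum model of water, in free energy (harmonic, 1 M), above the reactant at its lowest located minimum. The low-mode treatment gives a barrier of 21.8 kcal/mol at ωB97M-V/def2-TZVP//B3LYP-D3(BJ)/ma-def2-SVP (with p functions on hydrogen) in a conductor-like polarizable continuum model of water, in free energy (low modes after Grimme, 1 M), above the reactant at its lowest located minimum.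

Now return to the electronic energy and vary the level. On the geometries optimised at B3LYP-D3(BJ)/ma-def2-SVP (with p functions on hydrogen), the saddle point's and those of the minima on both sides, the barrier in electronic energy above the reactant at its lowest located minimum in a conductor-like polarizable continuum model of water comes to 18.7 kcal/mol at B3LYP-D3(BJ)/ma-def2-SVP (with p functions on hydrogen), 17.6 kcal/mol at B3LYP-D3(BJ)/def2-TZVP, 22.1 kcal/mol at M06-2X/def2-TZVP, 22.4 kcal/mol at ωB97X-D/def2-TZVP and 23.1 kcal/mol at ωB97M-V/def2-TZVP.

The medium is the last choice to look at. Going from the gas phase to a conductor-like polarizable continuum model of dichloromethane at B3LYP-D3(BJ)/ma-def2-SVP (with p functions on hydrogen), both on the geometries optimised in a conductor-like polarizable continuum model of water, in electronic energy, raises the barrier, counted from the reactant at its lowest located minimum, by 2.7 kcal/mol. Next, going from the gas phase to a conductor-like polarizable continuum model of acetonitrile at B3LYP-D3(BJ)/ma-def2-SVP (with p functions on hydrogen), both on the geometries optimised in a conductor-like polarizable continuum model of water, in electronic energy, raises the barrier, counted from the reactant at its lowest located minimum, by 3.0 kcal/mol. Finally, going from the gas phase to a conductor-like polarizable continuum model of water at B3LYP-D3(BJ)/ma-def2-SVP (with p functions on hydrogen), both on the geometries optimised in a conductor-like polarizable continuum model of water, in electronic energy, raises the barrier, counted from the reactant at its lowest located minimum, by 3.1 kcal/mol.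

That leaves the end of the path. The step has a reaction energy of 0.3 kcal/mol at B3LYP-D3(BJ)/ma-def2-SVP (with p functions on hydrogen) in a conductor-like polarizable continuum model of water, in electronic energy, between the minima at the two ends of the path. It also has a reaction energy of 1.0 kcal/mol at ωB97M-V/def2-TZVP//B3LYP-D3(BJ)/ma-def2-SVP (with p functions on hydrogen) in a conductor-like polarizable continuum model of water, in electronic energy, between the minima at the two ends of the path.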